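`O=C/[CH:6]=[CH:1]/COC/[CH:3]=[CH:2]/[CH:5]=[CH2:9]`

The open-chain ether on the left carries an aldehyde group on C6, and the two methylene groups flanking its oxygen link C1 to C3: `O=C/[CH:6]=[CH:1]/COC/[CH:3]=[CH:2]/[CH:5]=[CH2:9]>>O=C[C@@H:6]1[CH2:9][CH:5]=[CH:2][C@H:3]2COC[C@H:1]21`. As drawn, from left to right, this step is an intramolecular Diels-Alder reaction. One reacting unit of the reactant is the double bond C6-C1, whose carbons each bear one hydrogen; C1 also bears a methylene group of the link. The other unit is the diene running from C3 through C2 and C5 to C9. C3 bears the second methylene group of the link and one hydrogen, and C9 is an unsubstituted methylene end. The double bonds C6-C1 and C2-C3 are both trans as drawn. The product is a bicyclic aldehyde with two new bonds, C9-C6 and C3-C1. C6-C1, C2-C3 and C9-C5 each drop to a single bond, and C5-C2 rises to a double bond. The six-membered carbon ring runs through C6, C9, C5, C2, C3 and C1. The five-membered ring holds the oxygen, both methylene groups of the link, C3 and C1, and it shares the bond C3-C1 with the carbon ring. C6, C1 and C3 are stereocentres in the product, each with one hydrogen. Reaction energies are differences between the reactant and the product, each at its lowest located minimum; electronic energies in the gas phase are used throughout; one set of geometries, optimised at B3LYP-D3(BJ)/def2-SVP, serves both levels. For this step the calculation gives a reaction energy of -25.0 kcal/mol at B3LYP/def2-SVP and of -31.7 kcal/mol at B3LYP-D3(BJ)/def2-SVP; that is a shift of -6.7 kcal/mol. Over 360 counted steps of this class, the median shift is -5.7 kcal/mol, with eight of ten between -7.7 kcal/mol and -2.5 kcal/mol; this step, one of those counted, lies inside that span. For a further step of this class, take 5.7 kcal/mol off the value at B3LYP/def2-SVP, and the result estimates its reaction energy at B3LYP-D3(BJ)/def2-SVP, give or take 3.2 kcal/mol, that span's farthest reach from its median; the margin tells how well the one level can stand in for the other in this class, not how accurate either is. On this step: -25.0 kcal/mol less 5.7 kcal/mol gives -30.7 kcal/mol; the value computed at B3LYP-D3(BJ)/def2-SVP is -31.7 kcal/mol; the difference, 1.0 kcal/mol, is inside the margin.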